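Two bonds have to be made in `COC(=O)[C:6]#[N+:1][N-:5]C.CC(=O)OC[C:3]#[C:7]C>>COC(=O)[c:6]1[n:1][n:5](C)[c:3](COC(C)=O)[c:7]1C`: C6-C7 and N5-C3. None of the drawn bonds has to be broken. Let us read the left side slowly. In the nitrile imine, C6 carries the ester group and is triply bonded to N1. N1 bears the formal plus charge, and N5 bears the formal minus charge and a methyl group. In the alkyne, C3 and C7 share the triple bond and carry no formal charge; C3 carries a methylene group with the acetate on its oxygen, and C7 carries a methyl group.

Now the right side. C6, N1, N5, C3 and C7 stand in a five-membered ring, in that sequence around it. The ester group and the acetate both stand outside the ring. So the new bond C6-C7 joins the carbon with the ester group to the alkyne carbon with the methyl group, and the new bond N5-C3 joins the methylated nitrogen to the alkyne carbon with the methylene group. C6-N1 and C7-C3, drawn as triple bonds on the left, stand as ring bonds on the right, and N1-N5 stands in the ring as well.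

As drawn, from left to right, this step is a 1,3-dipolar cycloaddition of a nitrile imine to an alkyne.

We have the atoms; now the energies and the bond orders need their terms. For what comes, energies are given in electronic energy at B3LYP-D3(BJ)/def2-SVP in the gas phase and a barrier is counted from the complex of the two partners, unless something else is named. Bond orders are Wiberg bond orders in the IAO basis.

We walk the path from the reactant end. Where does the transition state lie? The transition state lies at 20% of the stretch of the path in which the bonds change. How high is the barrier? The climb comes out as a barrier of 10.9 kcal/mol above the complex of the two partners, in electronic energy at B3LYP-D3(BJ)/def2-SVP in the gas phase. Beside it stands a barrier of 12.4 kcal/mol above the complex of the two partners, in electronic energy at ωB97M-V/def2-TZVP//B3LYP-D3(BJ)/def2-SVP in the gas phase.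

The atoms to watch are C6 and C7, and N5 and C3: 20% into the stretch of the path in which the bonds change, the electronic energy at B3LYP-D3(BJ)/def2-SVP in the gas phase stands at 10.9 kcal/mol above the complex of the two partners; C6-C7 is 2.31 Å long (bond order 0.23), N5-C3 is 2.46 Å long (0.16). How far have the two forming bonds come at the transition state? The two forming bonds have made 16% of their change in bond order at the transition state, on average: by that measure (under 40% early, over 60% late) it is early; where it lies on the way, in per cent of the stretch, is another measure. The path runs in one stage.

We stay with C6 and C7, and with N5 and C3, along the path. 76% into the stretch of the path in which the bonds change, the electronic energy at B3LYP-D3(BJ)/def2-SVP in the gas phase stands at 44.8 kcal/mol below the complex of the two partners; C6-C7 is 1.54 Å long (bond order 1.07), N5-C3 is 1.78 Å long (0.88). From the point at 76% of that stretch the energy has 63.8 kcal/mol yet to fall to the minimum at the product end of the path. The calculation gives a -108.6 kcal/mol reaction energy between the minima at the two ends of the path, in electronic energy at B3LYP-D3(BJ)/def2-SVP in the gas phase.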